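Look at the groups on the reacting atoms of `C[O:5][C@:4](C)(N)[CH2:6][OH:2]>>C[O:5][CH2:6][C@:4](C)(N)[OH:2]`: C4 bears a methyl group, an amino group and the methoxy oxygen O5, and its neighbour C6 is a methylene carbon with the hydroxyl oxygen O2. The steps classed with this one are steps that start from one molecule, taken from two public data sets and computed anew; they share one pattern of bonds with it: two carbon-oxygen bonds form and two carbon-oxygen bonds break. Membership goes by the changing bonds and by which of them share an atom, not by what else the molecule bears; the largest member has 9 non-hydrogen atoms. Which atoms react here, then? You have two carbons, C4 and C6, and two oxygens, O5 and O2. O5 carries a methyl group as its second partner, O2 carries a hydrogen, and the reactant as drawn has no formal charge. C4 has no hydrogen of its own, and a nitrogen and an oxygen share that one carbon, whereas C6 has two hydrogens. What must change? C4-O5 breaks and C6-O2 breaks. C4-O2 forms and C6-O5 forms. How do you picture the four atoms at the saddle point? C4, O2, C6 and O5 form a ring of four atoms there. What is new in the product? C4 now bears O2 as a hydroxyl group, and C6 now bears O5, which gives a methoxymethyl group on C4. Counted from the minimum at the reactant end of the path: electronic energies, gas phase, geometries from B3LYP-D3(BJ)/def2-SVP throughout. This step's barrier reads 76.1 kcal/mol at M06-2X/def2-TZVP and 71.1 kcal/mol at ωB97M-V/def2-TZVP, a move by -5.0 kcal/mol. That move has a median of -5.4 kcal/mol in its class (127 steps computed alike) and runs from -6.3 kcal/mol to -3.8 kcal/mol in eight of ten: this step lies inside that span. Take the barrier at M06-2X/def2-TZVP of a next step computed alike and add the median of its class; the barrier at ωB97M-V/def2-TZVP should lie within 1.6 kcal/mol of that: it held in eight of ten or more of these steps. With nothing added this step's barriers at M06-2X/def2-TZVP and at ωB97M-V/def2-TZVP lie 5.0 kcal/mol apart; the sum with the median, 70.7 kcal/mol, is 0.4 kcal/mol off, within the allowance. This step is one of the 127 steps counted.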